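`CC(C)(C)[C:2]([CH+][CH:7]=[CH2:6])=[CH2:9]`

We begin with the bonds. C6-C9 forms, and no bond on our list breaks outright. C6-C7 drops to a single bond. C2-C9 drops to a single bond as well, and the bond from C2 to the unnumbered CH carbon rises to a double bond.

On the board, the reactant is `CC(C)(C)[C:2]([CH+][CH:7]=[CH2:6])=[CH2:9]`. C2 carries the tert-butyl group and the methylene end C9, and a carbon with the formal positive charge links C2 to C7. From C7 a double bond runs out to the second methylene end, C6. The product is `CC(C)(C)[C:2]1=C[CH+:7][CH2:6][CH2:9]1`. Its ring has five members. The formal charge in this drawing stands on C7.

We have one saddle point for this closure. It and the minima on both sides are optimised at B3LYP-D3(BJ)/def2-SVP, and every other level we consider is a single point on those geometries. That leaves us with plain questions. How high is the barrier at each level? What is the reaction energy at each level? And how far do the barriers at the other levels lie from the one at the level that supplied the geometries?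

We need our terms on the board now: what follows is electronic energy at B3LYP-D3(BJ)/def2-SVP in the gas phase wherever nothing else is named, with each barrier counted from the reactant at its lowest located minimum.

Our starting entry is a barrier in electronic energy above the reactant at its lowest located minimum at B3LYP-D3(BJ)/def2-SVP in the gas phase that comes to 5.9 kcal/mol. Taking the other levels one at a time, the next entry is a barrier in electronic energy above the reactant at its lowest located minimum at M06-2X/6-311+G(d,p)//B3LYP-D3(BJ)/def2-SVP in the gas phase that comes to 5.5 kcal/mol. Then we write down a barrier in electronic energy above the reactant at its lowest located minimum at PBE0-D3(BJ)/def2-SVP//B3LYP-D3(BJ)/def2-SVP in the gas phase that comes to 4.4 kcal/mol. The calculation with a third functional brings a barrier in electronic energy above the reactant at its lowest located minimum at ωB97X-D/6-311+G(d,p)//B3LYP-D3(BJ)/def2-SVP in the gas phase that comes to 5.3 kcal/mol. That same functional with another basis set brings a barrier in electronic energy above the reactant at its lowest located minimum at ωB97X-D/def2-TZVP//B3LYP-D3(BJ)/def2-SVP in the gas phase that comes to 5.3 kcal/mol.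

Now we turn to the two ends of the step, reactant and product. Our column opens with a -30.9 kcal/mol reaction energy in electronic energy between the separate, relaxed molecules of the two sides at B3LYP-D3(BJ)/def2-SVP in the gas phase. Beneath it we enter a -33.8 kcal/mol reaction energy in electronic energy between the separate, relaxed molecules of the two sides at M06-2X/6-311+G(d,p)//B3LYP-D3(BJ)/def2-SVP in the gas phase. The entry after that is a -38.1 kcal/mol reaction energy in electronic energy between the separate, relaxed molecules of the two sides at PBE0-D3(BJ)/def2-SVP//B3LYP-D3(BJ)/def2-SVP in the gas phase. Next we have a -35.7 kcal/mol reaction energy in electronic energy between the separate, relaxed molecules of the two sides at ωB97X-D/6-311+G(d,p)//B3LYP-D3(BJ)/def2-SVP in the gas phase. The column closes with a -35.7 kcal/mol reaction energy in electronic energy between the separate, relaxed molecules of the two sides at ωB97X-D/def2-TZVP//B3LYP-D3(BJ)/def2-SVP in the gas phase.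

Back to the barriers, level by level, in the order we used. To begin, going from B3LYP-D3(BJ)/def2-SVP to M06-2X/6-311+G(d,p)//B3LYP-D3(BJ)/def2-SVP, in electronic energy in the gas phase, moves the barrier, counted from the reactant at its lowest located minimum, by 0.4 kcal/mol, which counts as about the same. Next on the board, going from B3LYP-D3(BJ)/def2-SVP to PBE0-D3(BJ)/def2-SVP//B3LYP-D3(BJ)/def2-SVP, in electronic energy in the gas phase, lowers the barrier, counted from the reactant at its lowest located minimum, by 1.5 kcal/mol. Our third line says that going from B3LYP-D3(BJ)/def2-SVP to ωB97X-D/6-311+G(d,p)//B3LYP-D3(BJ)/def2-SVP, in electronic energy in the gas phase, moves the barrier, counted from the reactant at its lowest located minimum, by 0.6 kcal/mol, which counts as about the same. And on the remaining line, going from B3LYP-D3(BJ)/def2-SVP to ωB97X-D/def2-TZVP//B3LYP-D3(BJ)/def2-SVP, in electronic energy in the gas phase, moves the barrier, counted from the reactant at its lowest located minimum, by 0.6 kcal/mol, which counts as about the same.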